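The forecaster could see the structures, the bonds that change, the level and the medium, and it could see no number of the calculation. The reaction as drawn is `N#Cc1ccc([CH2:8][C:3](=[O:2])[N-:6][Cl:9])cc1>>N#Cc1ccc([CH2:8][N:6]=[C:3]=[O:2])cc1.[Cl-:9]`. The step drawn here, read from left to right, is a Hofmann rearrangement of an N-haloamide anion to an isocyanate and a halide ion.

In the reactant, N6 carries a formal negative charge and is bonded to both C3 and Cl9. C3 bears the carbonyl oxygen O2 and the methylene carbon C8, and C8 stands on a benzene ring with a cyano group in the para position. In the product, C8 is bonded to N6, C3 sits between N6 and O2 in the isocyanate group, and Cl9 stands apart as a chloride ion. Two bonds break, C8-C3 and N6-Cl9, and one forms, C8-N6, while C3-N6 rises to a double bond.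

The forecaster pictured C8 bridging C3 and N6 at the saddle point, with chloride expelled in the same step. The forecaster thought the aryl ring should stabilise partial positive character at C8, and the para cyano group should damp that effect a little. The forecaster judged chloride a reasonable leaving group, and it expected the continuum to stabilise the departing anion strongly. The forecaster reasoned that a reactive anion giving a neutral isocyanate and a solvated chloride should make the step strongly exergonic. It concluded that the transition state should be early. The nitrogen-chlorine bond would then be well stretched, while C8 should have left C3 only partly and should still stand at a distance from N6. The forecaster inferred one length for C8-C3 and one for C8-N6. It guessed a single figure for the barrier as well.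

The calculation locates the saddle point with a single imaginary frequency of 468i cm-1. The structures along the path show C8-C3 measuring 1.55 Å at the reactant end of the path and C8-C3 measuring 1.77 Å at the transition state. The forecast of 1.74 Å for C8-C3 came out 0.03 Å too short, which counts as a hit. The new contact appears with C8-N6 measuring 2.11 Å and C8-N6 measuring 1.45 Å at the product end of the path. The blind forecast of 2.10 Å for C8-N6 at the transition state came out 0.01 Å too short, which counts as a hit. The bond to chlorine shows N6-Cl9 measuring 1.82 Å at the reactant end of the path and then N6-Cl9 measuring 2.44 Å at the transition state. In the motion across the saddle point, of the stretching of the three forming and breaking bonds in the imaginary mode, N6-Cl9 makes up 47%.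

Bond orders are Wiberg bond orders in the IAO basis and charges are IAO charges, at B3LYP-D3(BJ)/ma-def2-SVP (with p functions on hydrogen). The saddle point has C8-N6 with a bond order of 0.26 at the transition state, C8-C3 with a bond order of 0.54 and N6-Cl9 with a bond order of 0.32. N6-Cl9 has covered 66% of the way to its product bond order, while C8-C3 has covered 41% of the way to its product bond order. C8-N6 has covered 25% of the way to its product bond order. The three forming and breaking bonds have made 44% of their change in bond order on average. As for the position of the saddle point on the path, the blind forecast that the transition state would be early does not hold: the saddle point is central. Along the path the bonds change in one stage, with a synchronicity of 0.75 at the transition state. The departing atom has -0.14 e on Cl9 at the reactant end of the path and then -0.71 e on Cl9 at the transition state. The nitrogen has -0.54 e on N6 at the reactant end of the path and then -0.34 e on N6 at the transition state.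

Now the energies. What follows is free energy (low modes after Grimme, 1 M) at ωB97M-V/def2-TZVP on geometries from B3LYP-D3(BJ)/ma-def2-SVP (with p functions on hydrogen) in a conductor-like polarizable continuum model of water wherever nothing else is named, with each barrier counted from the reactant at its lowest located minimum; the geometries were optimised in that medium too. The step as a whole comes with a reaction energy in free energy (low modes after Grimme, 1 M) between the separate, relaxed molecules of the two sides at ωB97M-V/def2-TZVP//B3LYP-D3(BJ)/ma-def2-SVP (with p functions on hydrogen) in a conductor-like polarizable continuum model of water that comes to -38.7 kcal/mol. For the effect of the continuum on the climb, going from the gas phase to a conductor-like polarizable continuum model of water at B3LYP-D3(BJ)/ma-def2-SVP (with p functions on hydrogen), both on the geometries optimised in a conductor-like polarizable continuum model of water, in electronic energy, lowers the barrier, counted from the reactant at its lowest located minimum, by 5.2 kcal/mol. Keeping the structures of the saddle point and of the minima on both sides as B3LYP-D3(BJ)/ma-def2-SVP (with p functions on hydrogen) gave them, the barrier in free energy (low modes after Grimme, 1 M) above the reactant at its lowest located minimum in a conductor-like polarizable continuum model of water is 12.7 kcal/mol at B3LYP-D3(BJ)/ma-def2-SVP (with p functions on hydrogen), 14.0 kcal/mol at B3LYP-D3(BJ)/def2-TZVP, 20.2 kcal/mol at M06-2X/def2-TZVP, 19.4 kcal/mol at ωB97X-D/def2-TZVP and 20.2 kcal/mol at ωB97M-V/def2-TZVP. The blind forecast of 23.0 kcal/mol for the barrier in free energy (low modes after Grimme, 1 M) above the reactant at its lowest located minimum at ωB97M-V/def2-TZVP//B3LYP-D3(BJ)/ma-def2-SVP (with p functions on hydrogen) in a conductor-like polarizable continuum model of water came out 2.8 kcal/mol too high.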